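`O=c1o[cH:5][cH:1][cH:3][cH:7]1.C1CC1[CH:8]=[CH2:6]>>O=C1O[C@@H:5]2[CH:1]=[CH:3][C@H:7]1[C@@H:8](C1CC1)[CH2:6]2`

`O=c1o[cH:5][cH:1][cH:3][cH:7]1.N#Cc1cccc([CH:8]=[CH2:6])c1>>N#Cc1cccc([C@H:8]2[C@@H:7]3C(=O)O[C@@H:5]([CH:1]=[CH:3]3)[CH2:6]2)c1`

The two reactions drawn here belong to one class: read from left to right, each is a Diels-Alder reaction of a 2-pyrone with an alkene.

A single change separates the two drawings: the group on C8 of the alkene, a cyclopropyl group in the cyclopropyl member and a 3-cyanophenyl group in the 3-cyanophenyl member. The pyrone is common to both. It is a six-membered ring that holds one ring oxygen and a carbonyl carbon, and its four remaining ring atoms, C5, C1, C3 and C7, form the diene. C5 is bonded to the ring oxygen and C7 to the carbonyl carbon. The alkene has C8 and C6 as its two carbons, and C6 is an unsubstituted methylene end.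

In both members, two bonds form, C7-C8 and C5-C6, and no bond breaks. C8-C6 drops to a single bond, as do C7-C3 and C1-C5, while C3-C1 rises to a double bond. The varied group therefore sits directly on C8, an atom that gains a bond. In the 3-cyanophenyl member, a benzene ring is attached to C8, and the cyano group stands meta to that attachment, further off from the reacting atoms.

Each product is a bridged bicyclic lactone. Its bridgeheads, C5 and C7, are linked through the ring oxygen and carbonyl carbon, through C1 and C3, and through C6 and C8.

No structure is optimised anew for either level: the geometries are those of B3LYP-D3(BJ)/def2-SVP; which barrier is the lower is said only for gaps over 1.0 kcal/mol; electronic energy and the gas phase apply to every barrier here; a barrier means, for both members, the height above the separated molecules.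

The barriers at B3LYP/def2-SVP are 26.3 kcal/mol for the cyclopropyl member and 24.7 kcal/mol for the 3-cyanophenyl member, a gap of 1.6 kcal/mol with the 3-cyanophenyl member as the lower.

The cyclopropyl member's barrier stands at 16.4 kcal/mol and the 3-cyanophenyl member's at 13.4 kcal/mol at B3LYP-D3(BJ)/def2-SVP; the 3-cyanophenyl member's is the lower by 3.0 kcal/mol.

Set against B3LYP/def2-SVP, B3LYP-D3(BJ)/def2-SVP moves the cyclopropyl member's barrier by -9.9 kcal/mol and the 3-cyanophenyl member's by -11.3 kcal/mol; taken as the 3-cyanophenyl member's barrier less the cyclopropyl member's, the gap is -1.6 kcal/mol at B3LYP/def2-SVP and -3.0 kcal/mol at B3LYP-D3(BJ)/def2-SVP, a move of 1.4 kcal/mol.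

Over 178 counted pairs, made of 125 reactions of this class, the same change of level moves a barrier by 11.0 kcal/mol in the median and a pair's gap by 0.8 kcal/mol, sizes without sign; eight of ten gaps move by 1.4 kcal/mol or less; the order that is called at B3LYP/def2-SVP, in 122 pairs, stands at B3LYP-D3(BJ)/def2-SVP in 107, is turned round in 1 and is too close to call in 14; this pair is one of those counted.

As for a further pair of this class, the gap at B3LYP/def2-SVP carries over to B3LYP-D3(BJ)/def2-SVP as it is, within 1.4 kcal/mol in eight cases of ten; a single barrier is another matter: its median move, 11.0 kcal/mol, is at least twice the gap's, 0.8 kcal/mol; what is counted is what the change of level does to a pair's gap, not the error of either level.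

Worked on this pair: a move of 1.4 kcal/mol, within the allowance of 1.4 kcal/mol; the 3-cyanophenyl member has the lower barrier at B3LYP/def2-SVP and at B3LYP-D3(BJ)/def2-SVP alike: the order holds.

How often such an estimate holds was counted on some computed cases of the class; for further cases it may hold less often.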